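The bonds we have to make come from this step on the board, `COC(=O)[N:4]=[N+:5]=[N-:2].NC(=O)[CH:6]=[CH2:3]>>COC(=O)[N:4]1[N:5]=[N:2][CH2:3][C@@H:6]1C(N)=O`: N4-C6 closes at one end and N2-C3 closes at the other. As drawn, no bond breaks; N4-N5 drops to a single bond, and C6-C3 drops to a single bond. N4 carries the methoxycarbonyl group, C6 carries the amide group, and C3 is the methylene end of the alkene. N2 is the end nitrogen of the azide, and N5 stands between N2 and N4. Let us count round the product: N4, N5, N2, C3 and C6 make a ring of five atoms.

As drawn, from left to right, this step is a 1,3-dipolar cycloaddition of an azide to an alkene.

We optimise the saddle point and the minima on both sides at B3LYP-D3(BJ)/def2-SVP, and every other level we use is a single point on those structures. At the saddle point the reacting atoms form a ring of five atoms, and the structure is s-cis: the non-reacting carbonyl group on C6 has its oxygen on the same side of its bond to C6 as the double bond C6-C3.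

Here are our open questions. How high is the barrier to this saddle point? What reaction energy goes with the step? How far do those numbers differ from level to level on the same structures?

Unless something else is named, an energy here is an electronic energy at B3LYP-D3(BJ)/def2-SVP in the gas phase, and a barrier is counted from the separated molecules.

The calculation gives a barrier of 8.8 kcal/mol at B3LYP-D3(BJ)/def2-SVP in the gas phase, in electronic energy, above the separated molecules. For the step from end to end we write down a reaction energy of -33.3 kcal/mol at B3LYP-D3(BJ)/def2-SVP in the gas phase, in electronic energy, between the separate, relaxed molecules of the two sides.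

Now we keep those structures and turn to the next entry on the board. What do we find for the same saddle point? Here we have a barrier of 13.4 kcal/mol at M06-2X/6-31G(d)//B3LYP-D3(BJ)/def2-SVP in the gas phase, in electronic energy, above the separated molecules. Beside it goes a reaction energy of -39.5 kcal/mol at M06-2X/6-31G(d)//B3LYP-D3(BJ)/def2-SVP in the gas phase, in electronic energy, between the separate, relaxed molecules of the two sides. From B3LYP-D3(BJ)/def2-SVP to M06-2X/6-31G(d)//B3LYP-D3(BJ)/def2-SVP the barrier, counted from the separated molecules, rises by 4.6 kcal/mol; both barriers are in electronic energy in the gas phase.

The next entry on our board stands on the same structures again. We write a barrier of 13.4 kcal/mol at PBE0-D3(BJ)/def2-TZVP//B3LYP-D3(BJ)/def2-SVP in the gas phase, in electronic energy, above the separated molecules. Its partner for the whole step is a reaction energy of -34.6 kcal/mol at PBE0-D3(BJ)/def2-TZVP//B3LYP-D3(BJ)/def2-SVP in the gas phase, in electronic energy, between the separate, relaxed molecules of the two sides. From B3LYP-D3(BJ)/def2-SVP to PBE0-D3(BJ)/def2-TZVP//B3LYP-D3(BJ)/def2-SVP the barrier, counted from the separated molecules, rises by 4.6 kcal/mol; both barriers are in electronic energy in the gas phase.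

One entry remains on the board. What stands there for the saddle point and for the step? The computed entry for the saddle point is a barrier of 16.4 kcal/mol at ωB97X-D/6-311+G(d,p)//B3LYP-D3(BJ)/def2-SVP in the gas phase, in electronic energy, above the separated molecules. For the step we note a reaction energy of -34.1 kcal/mol at ωB97X-D/6-311+G(d,p)//B3LYP-D3(BJ)/def2-SVP in the gas phase, in electronic energy, between the separate, relaxed molecules of the two sides. From B3LYP-D3(BJ)/def2-SVP to ωB97X-D/6-311+G(d,p)//B3LYP-D3(BJ)/def2-SVP the barrier, counted from the separated molecules, rises by 7.6 kcal/mol; both barriers are in electronic energy in the gas phase.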